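`[CH:9]#[N+:4][S-:1].c1cc([C:6]2=[CH:5]CCC2)ccn1>>c1cc([C@@:6]23CCC[C@@H:5]2[S:1][N:4]=[CH:9]3)ccn1`

`[CH:9]#[N+:4][S-:1].CC(C)[C:6]1=[CH:5]CCC1>>CC(C)[C@@:6]12CCC[C@@H:5]1[S:1][N:4]=[CH:9]2`

One class holds both reactions shown: taken from left to right as drawn, either one is a 1,3-dipolar cycloaddition of a nitrile sulfide to an alkene.

The 4-pyridyl member and the isopropyl member both have the same nitrile sulfide on the left-hand side: a chain of C9, N4 and S1, with a hydrogen on C9, a triple bond C9-N4, a formal plus charge on N4 and a formal minus charge on S1. Its partner in each case is a cyclopentene with its ring double bond between C5 and C6; C5 carries a hydrogen and C6 carries the group. On the right-hand side stands one molecule with two fused five-membered rings. One is the original carbon ring; the new one runs C6, C9, N4, S1, C5 and closes on C6. Two bonds form: C9-C6 and S1-C5. C6-C5 drops to a single bond and becomes the shared edge of the two rings. C9-N4 is a double bond on the right-hand side, and both formal charges are gone. The one group that changes is a 4-pyridyl ring in the 4-pyridyl member and an isopropyl group in the isopropyl member. It sits directly on C6, an atom whose bonds change, on both sides. On the right-hand side C6 carries four carbons: the group, C5, C9 and a ring methylene.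

A difference of 1.0 kcal/mol or less is too close to call; above that, the lower reaction energy is the more negative or less positive one; structures are not part of the comparison: reactants and products are those optimised at B3LYP-D3(BJ)/def2-SVP for both levels; a reaction energy is, for both members, the difference between the separate, relaxed molecules of the two sides, left-hand side subtracted from right-hand side; only the level changes; the reaction energies stay electronic and in the gas phase.

The 4-pyridyl member has a reaction energy of -43.7 kcal/mol at B3LYP-D3(BJ)/def2-SVP, the isopropyl member one of -47.4 kcal/mol; the difference comes to 3.7 kcal/mol, and the lower value belongs to the isopropyl member.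

The reaction energies at ωB97M-V/def2-TZVP are -51.6 kcal/mol (the 4-pyridyl member) and -54.5 kcal/mol (the isopropyl member): the isopropyl member is lower in reaction energy by 2.9 kcal/mol.

On paper, the isopropyl member's reaction forwards and the 4-pyridyl member's backwards add up to an exchange, whose energy is the isopropyl member's reaction energy less the 4-pyridyl member's.

From B3LYP-D3(BJ)/def2-SVP to ωB97M-V/def2-TZVP, -7.9 kcal/mol is the shift of the 4-pyridyl member's reaction energy and -7.1 kcal/mol that of the isopropyl member's; the difference reads -3.7 kcal/mol at B3LYP-D3(BJ)/def2-SVP and -2.9 kcal/mol at ωB97M-V/def2-TZVP and so changes by 0.8 kcal/mol.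

In this class, where 1,131 pairs of 621 reactions are counted, the median shift of a reaction energy is 7.4 kcal/mol in size, the median change of a difference 0.5 kcal/mol; eight in ten differences change by 1.1 kcal/mol or less; 879 pairs can be ranked at B3LYP-D3(BJ)/def2-SVP, and at ωB97M-V/def2-TZVP the ranking is unchanged in 798, reversed in none and lost, as too close, in 81; this pair is part of that count.

In the case of one more pair from this class, carry the difference at B3LYP-D3(BJ)/def2-SVP over unchanged; eight times out of ten the difference at ωB97M-V/def2-TZVP lies within 1.1 kcal/mol of that; the lower member stays the lower in 798 of 879 pairs that can be ranked; the 0.5 kcal/mol of a difference compares with 7.4 kcal/mol for a reaction energy on its own: at least double; the 1.1 kcal/mol reflects how the differences scatter, not how accurate either level is.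

This pair's own difference changes by 0.8 kcal/mol between the two settings, within the rule's 1.1 kcal/mol; at B3LYP-D3(BJ)/def2-SVP as at ωB97M-V/def2-TZVP, the lower reaction energy belongs to the isopropyl member.

How often such an estimate holds was counted on some computed cases of the class; for further cases it may hold less often.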